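The step as drawn is `O=[N+]([O-])c1ccc(/[N:2]=[CH:4]/[CH:3]=[N+:6]=[N-:5])cc1>>O=[N+]([O-])c1ccc(-[n:2]2[n:5][n:6][cH:3][cH:4]2)cc1`. As drawn, from left to right, this step is a ring closure of an alpha-diazoimine to a 1,2,3-triazole. N2 carries a para-nitrophenyl group and is doubly bonded to C4, the imine carbon. C4 bears one hydrogen and is singly bonded to C3, which also bears one hydrogen. C3 holds the diazo group, in which N6 carries a formal positive charge and the terminal N5 a formal negative charge. The reactant has an open chain of five atoms, with N2 at one end and N5 at the other. The new bond N2-N5 forms between these two ends and closes a five-membered ring of N2, N5, N6, C3 and C4. N2-C4 and C3-N6 drop to single bonds, and C4-C3 rises to a double bond. In the product N5 and N6 carry neither a substituent nor a formal charge, and N2 is bonded to three atoms: C4, N5 and the aryl carbon. The level is B3LYP-D3(BJ)/def2-SVP throughout, and the kind of energy is electronic; a solvent model enters by single points alone, on the geometries optimised in the gas phase; each barrier stands above the minimum at the reactant end of the path. For this step a barrier of 7.8 kcal/mol in the gas phase stands beside one of 8.8 kcal/mol in a conductor-like polarizable continuum model of acetonitrile: a change of +1.0 kcal/mol. Taking the 39 counted steps of the class together, the median shift of the barrier is +0.8 kcal/mol; eight of ten lie between +0.7 kcal/mol and +1.0 kcal/mol; this step, itself counted, lies at the upper edge of that span. Should a further step of the class come up, its barrier in the gas phase plus 0.8 kcal/mol stands for the one in the conductor-like model of acetonitrile, in most cases within 0.2 kcal/mol (so far does the span reach from its median); the margin speaks of the shift alone and leaves open whether the continuum model is right. With this step's own numbers the rule reads 7.8 kcal/mol plus 0.8 kcal/mol, or 8.6 kcal/mol; in the conductor-like model of acetonitrile the calculation finds 8.8 kcal/mol, and that leaves 0.2 kcal/mol, inside the margin; with nothing added the gap would be 1.0 kcal/mol.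

How often such an estimate holds was counted on some computed cases of the class; for further cases it may hold less often.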